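Cyclobutyl member: `[N-:6]=[N+:5]=[O:9].C[C:2](C)=[CH:1]C1CCC1>>C[C:2]1(C)[N:6]=[N:5][O:9][C@@H:1]1C1CCC1`

Dimethoxymethyl member: `[N-:6]=[N+:5]=[O:9].COC(OC)[CH:1]=[C:2](C)C>>COC(OC)[C@H:1]1[O:9][N:5]=[N:6][C:2]1(C)C`

Each of the two reactions drawn here, read from left to right, is a 1,3-dipolar cycloaddition of nitrous oxide to an alkene.

What stays the same in both: one partner is nitrous oxide, a three-atom chain N6, N5, O9 with N5 in the middle, drawn with a positive charge on N5 and a negative charge on N6. The other partner is an alkene with its double bond between C1 and C2. C2 carries two methyl groups; C1 carries one hydrogen and the group that varies.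

Two bonds form in both reactions: O9-C1 and N6-C2. Nothing breaks as drawn. C1-C2 drops to a single bond, and O9-N5 drops to a single bond.

The one change is the group on C1, an atom that gains a bond, so the group stands directly on a reacting carbon. In the cyclobutyl member it is a four-membered carbon ring, joined to C1 through one ring carbon. In the dimethoxymethyl member it is a single carbon bearing one hydrogen and two methoxy groups.

Each product is a five-membered ring running O9, N5, N6, C2, C1 and back to O9, with N5 and N6 drawn doubly bonded. C1 is a stereocentre in the product as drawn, bearing its hydrogen and the varied group.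

Both members' barriers are counted from the separated molecules; the energies at both levels rest on the geometries optimised at B3LYP-D3(BJ)/def2-SVP; the numbers compared are electronic energies in the gas phase; two barriers that lie 1.0 kcal/mol or less apart count as too close to call. At B3LYP-D3(BJ)/def2-SVP the barrier is 22.5 kcal/mol for the cyclobutyl member and 23.2 kcal/mol for the dimethoxymethyl member; the gap, 0.7 kcal/mol, is too close to call. At B3LYP-D3(BJ)/def2-TZVP one finds a barrier of 25.8 kcal/mol for the cyclobutyl member and of 27.0 kcal/mol for the dimethoxymethyl member; the cyclobutyl member's is the lower by 1.2 kcal/mol. Between B3LYP-D3(BJ)/def2-SVP and B3LYP-D3(BJ)/def2-TZVP the two barriers move by +3.3 kcal/mol (the cyclobutyl member) and +3.8 kcal/mol (the dimethoxymethyl member); with its sign, as the dimethoxymethyl member's barrier less the cyclobutyl member's, the gap reads +0.7 kcal/mol and then +1.2 kcal/mol: a move of 0.5 kcal/mol. With 107 pairs of 124 reactions of this class counted, barriers move by 3.3 kcal/mol in the median, gaps by 0.3 kcal/mol, each taken without its sign; in eight of ten pairs the gap moves by 0.5 kcal/mol at most; the order that is called at B3LYP-D3(BJ)/def2-SVP, in 56 pairs, stands at B3LYP-D3(BJ)/def2-TZVP in 52, is turned round in none and is too close to call in 4; this pair is one of those counted. When a further pair of the class is taken up, the gap at B3LYP-D3(BJ)/def2-TZVP is estimated as the gap at B3LYP-D3(BJ)/def2-SVP, plus or minus 0.5 kcal/mol in eight cases of ten; the barriers themselves move at least twice as far: 3.3 kcal/mol in the median against 0.3 kcal/mol; none of these numbers says how accurate either level is. With 0.5 kcal/mol, the move of this pair's gap lies within the 0.5 kcal/mol that eight of ten keep; the order of the two is too close to call at B3LYP-D3(BJ)/def2-SVP and called at B3LYP-D3(BJ)/def2-TZVP, with the cyclobutyl member the lower.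

How often such an estimate holds was counted on some computed cases of the class; for further cases it may hold less often.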